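Problem. Take the rearrangement `C[C@@:7]1([CH:1](O)[OH:9])N[C:3]1=O>>C/[C:7](N[C:3](=O)[OH:9])=[CH:1]/O`, in which a three-membered lactam ring opens and one hydroxyl group changes its carbon. How high is the barrier, and what is the reaction energy? On the convention: energies are given in electronic energy at B3LYP-D3/TZVP in the gas phase, unless something else is named, and a barrier is counted from the reactant as the data set optimised it on its own. Bond orders and charges are ours, at B3LYP-D3(BJ)/def2-SVP on the geometries of the RGD1 data set; the energies are that set's own, at B3LYP-D3/TZVP; the set assigned the saddle point to this reaction with a trained classifier, and it reports no path followed from it at a DFT level. The data set lists this step in the opposite direction: the side told here as the reactant is the one that it lists as the product, and the barrier told here is counted from the data set's own energies of the saddle point and of that side.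

Solution. What has to be known before any energy is asked for? The bonds. In the reactant `C[C@@:7]1([CH:1](O)[OH:9])N[C:3]1=O`, C7 carries a methyl group, the ring nitrogen, the ring carbonyl carbon C3 and the side-chain carbon C1. C1 holds two hydroxyl groups, and one of them is O9. In the product `C/[C:7](N[C:3](=O)[OH:9])=[CH:1]/O`, C3 is bonded to the nitrogen, to its carbonyl oxygen and to O9, and has no bond to C7. So the ring bond C3-C7 breaks. On the side chain C1-O9 breaks. A new bond C3-O9 forms. The link C7-C1 rises to a double bond. O9 keeps its hydrogen on both sides, so no bond to hydrogen changes.

Which atoms make up the reacting ring? C3, C7, C1 and O9 are joined in a cycle by the four bonds just named, so the transition state is a ring of four atoms.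

How close has O9 come to its new carbon, and how distant is it from the old one? For the geometry, the calculation gives C3-C7 at 1.57 Å and C1-O9 at 1.95 Å and C3-O9 at 1.64 Å at the transition state.

Distances alone do not say what share of each change is made. What do bond orders mean in what comes next? Note that the charges are IAO charges and the bond orders are of Wiberg's kind, in the IAO basis, at B3LYP-D3(BJ)/def2-SVP on the data set's geometries. For the hydroxyl group the calculation gives a bond order of 0.39 for C1-O9 at the transition state and a bond order of 0.59 for C3-O9. How do these two compare in progress? As shares, C1-O9 stands at 60% of its change in bond order, and C3-O9 stands at 56% of its change in bond order. The verdict of the calculation is that at the transition state, C1-O9 and C3-O9 are about equally far along.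

And the ring bond? The calculation finds a bond order of 0.69 for C3-C7 at the transition state, and C3-C7 stands at 21% of its change in bond order. Set against the hydroxyl shift, at the transition state, C3-C7 is less advanced than C1-O9. The future double bond shows a bond order of 1.11 for C7-C1 at the transition state.

Where does charge sit while O9 is held between two carbons? The calculation puts a charge of -0.53 e on O9, with a charge of 0.51 e on C3 and a charge of 0.26 e on C1.

What kind of transition state is this overall? By the average, the three forming and breaking bonds have made 46% of their change in bond order on average, and this is a central transition state.

Now the height. The calculation gives a barrier in electronic energy at B3LYP-D3/TZVP in the gas phase (above the reactant as the data set optimised it on its own) that comes to 53.4 kcal/mol. What separates the two sides? It gives a -39.2 kcal/mol reaction energy in electronic energy at B3LYP-D3/TZVP in the gas phase (between the molecules of the two sides, each as the data set optimised it on its own). What does the back reaction cost? There the calculation gives a reverse barrier in electronic energy at B3LYP-D3/TZVP in the gas phase (above the product as the data set optimised it on its own) that comes to 92.6 kcal/mol.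

The answer: a barrier of 53.4 kcal/mol in electronic energy at B3LYP-D3/TZVP in the gas phase (above the reactant as the data set optimised it on its own); a reaction energy of -39.2 kcal/mol in electronic energy at B3LYP-D3/TZVP in the gas phase (between the molecules of the two sides, each as the data set optimised it on its own).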